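`C[C:4]#[N+:8][CH2-:5].CS[C:2](C)=[CH2:7]>>CS[C@@:2]1(C)[CH2:5][N:8]=[C:4](C)[CH2:7]1`

`C[C:4]#[N+:8][CH2-:5].CC(=O)[C:2](C)=[CH2:7]>>CC(=O)[C@:2]1(C)[CH2:5][N:8]=[C:4](C)[CH2:7]1`

The two reactions shown share their class: either one, taken from left to right as drawn, is a 1,3-dipolar cycloaddition of a nitrile ylide to an alkene.

Both the methylthio member and the acetyl member have the same nitrile ylide on the left-hand side: C4 bears a methyl group and is triply bonded to N8, which is bonded to the methylene end C5, with a positive formal charge on N8 and a negative one on C5. Its partner in each reaction is an alkene with the double bond C7-C2, where C7 is a methylene end and C2 bears a methyl group. The right-hand side of each reaction is one molecule, a five-membered ring with one nitrogen atom and no formal charges. The ring runs C2, C5, N8, C4, C7 and back to C2. Two bonds form, C4-C7 and C5-C2. C7-C2 drops to a single bond, and the carbon-nitrogen triple bond of the ylide is a ring double bond on the right-hand side. The one group changed is the group on C2: a methylthio group, joined through sulfur, in the methylthio member, and an acetyl group, joined through its carbonyl carbon, in the acetyl member. It sits directly on C2, an atom whose bonds change: an alkene carbon on the left-hand side, a ring carbon on the right-hand side.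

Both reaction energies are defined alike: the difference between the separate, relaxed molecules of the two sides, with the left-hand side subtracted; reactants and products keep the structures optimised at B3LYP-D3(BJ)/def2-SVP, at whichever level their energy is computed; a difference of 1.0 kcal/mol or less is too close to call; above that, the lower reaction energy is the more negative or less positive one; neither the kind of energy nor the medium changes: each number is an electronic reaction energy in the gas phase.

At B3LYP-D3(BJ)/def2-SVP the reaction energy of the methylthio member is -71.3 kcal/mol and that of the acetyl member -68.7 kcal/mol; the two differ by 2.6 kcal/mol, with the methylthio member the lower.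

For the reaction energy at ωB97M-V/def2-TZVP the calculation returns -77.9 kcal/mol for the methylthio member and -76.1 kcal/mol for the acetyl member: a difference of 1.8 kcal/mol, and the methylthio member lies lower.

The difference, the acetyl member's reaction energy less the methylthio member's, is itself a reaction energy: that of a formal exchange, the acetyl member's reaction run forwards and the methylthio member's run backwards.

As the level changes, the methylthio member's reaction energy shifts by -6.6 kcal/mol, the acetyl member's by -7.4 kcal/mol; the difference between the two changes by 0.8 kcal/mol, from +2.6 kcal/mol to +1.8 kcal/mol.

Within the class (328 counted pairs from 315 reactions), signs aside, the median is 6.4 kcal/mol for a reaction energy's shift and 0.5 kcal/mol for a difference's change, and 1.1 kcal/mol bounds the change in eight pairs out of ten; a lower member is named at B3LYP-D3(BJ)/def2-SVP in 225 pairs; at ωB97M-V/def2-TZVP that member stays lower in 201, gives way in none, and the call is too close in 24; the pairs counted for the class include this pair.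

In the case of one more pair from this class, the difference at B3LYP-D3(BJ)/def2-SVP is kept as the estimate at ωB97M-V/def2-TZVP, with 1.1 kcal/mol either way covering eight cases out of ten; of the 225 ranked pairs the ranking survives in 201; for a single reaction energy the median shift is 6.4 kcal/mol: at least twice a difference's 0.5 kcal/mol; the accuracy of either level is not what these counts test.

For this pair the rule is off by 0.8 kcal/mol, a miss within the 1.1 kcal/mol that covers eight pairs in ten; and the methylthio member keeps the lower reaction energy from B3LYP-D3(BJ)/def2-SVP to ωB97M-V/def2-TZVP.

How often such an estimate holds was counted on some computed cases of the class; for further cases it may hold less often.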